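`Cl[C:1]1=[C:10](Br)[O:2][C:9](=[O:4])[C:8]1=[O:7]`

The question is which bonds change in the step below and how high its barrier is. Chlorine sits on C1 and bromine on C10, these two carbons share the ring's carbon-carbon double bond, and in the same ring stand the two carbonyl carbons, C8 with O7 and C9 with O4: `Cl[C:1]1=[C:10](Br)[O:2][C:9](=[O:4])[C:8]1=[O:7]>>[O+:4]#[C-:9].Cl[C:1]([C:10](Br)=[O:2])=[C:8]=[O:7]`. As drawn, from left to right, this step is a loss of carbon monoxide from a furan-2,3-dione to an alpha-oxoketene.

The reactant `[O:4]=[C:9]1[O:2][C:10](Br)=[C:1](Cl)[C:8]1=[O:7]` is a five-membered ring made of C1, C10, O2, C9 and C8. O2 is the one ring oxygen, and it links C10, the carbon that bears bromine, to C9, the lactone carbonyl carbon. C8, the ketone carbon, stands between C9 and C1. C9 bears no substituent apart from O4, and it is held in the ring by two single bonds, one to O2 and one to C8. Both of these bonds are lost in this step: O2-C9 breaks and C9-C8 breaks. The ring opens, and C9 departs with O4 as carbon monoxide, `[C-:9]#[O+:4]`, in which C9-O4 rises to a triple bond. The open chain that remains is `[O:7]=[C:8]=[C:1](Cl)[C:10](=[O:2])Br`. In it, O2-C10 rises to a double bond, C1-C10 drops to a single bond, and C8-C1 rises to a double bond. C10 now bears bromine and a carbonyl oxygen, while C1 bears chlorine and stands in the new ketene unit with C8. C8-O7 is drawn as a double bond on both sides of the arrow. The carbon-chlorine and carbon-bromine bonds are drawn unchanged.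

Electronic energies in the gas phase, barriers from the reactant at its lowest located minimum; both levels on geometries from B3LYP-D3(BJ)/def2-SVP. -0.2 kcal/mol: by so much this step's barrier moves from B3LYP/def2-SVP, 21.9 kcal/mol, to B3LYP-D3(BJ)/def2-SVP, 21.7 kcal/mol. Of its class 219 steps are computed alike: for them that move has a median of -0.5 kcal/mol, and eight of ten lie between -1.0 kcal/mol and -0.2 kcal/mol: this step lies at the upper edge of that span. The class's median move, -0.5 kcal/mol, is small: what counts on a next step of this class computed alike is the allowance: the barrier at B3LYP/def2-SVP with the median added came within 0.5 kcal/mol of the barrier at B3LYP-D3(BJ)/def2-SVP in eight of ten or more of these steps. Held against this step: the sum, 21.4 kcal/mol, lies 0.3 kcal/mol from the barrier at B3LYP-D3(BJ)/def2-SVP, 21.7 kcal/mol: inside the allowance.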